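`C1CC([S@:7]([S:9][CH3:4])=[O:6])C1`

What happens to this thiosulfinate, bond by bond, and how high is the barrier of the step?

The ring in which the bonds change is the ring of five reacting atoms at the saddle point, H4, C4, S9, S7 and O6, and the reaction as drawn is `C1CC([S@:7]([S:9][CH3:4])=[O:6])C1>>[CH2:4]=[S:9].C1CC([S:7][OH:6])C1`. The step drawn here, read from left to right, is a syn elimination of a thiosulfinate over five centres, giving a thiocarbonyl compound and a sulfenic acid. Take the reactant first. It has a cyclobutane ring of four carbons, and one ring carbon carries S7. Besides that carbon, S7 bears O6 through a double bond and S9 through a single bond, and its configuration is drawn as a defined one. S9 in turn bears a methyl group, C4, and H4 is one of the three hydrogens on that carbon. In the step, the H4-C4 bond breaks, the H4-O6 bond forms and the S9-S7 bond breaks. C4 and S9 form a separate molecule, in which C4-S9 rises to a double bond. S7-O6 drops to a single bond, and O6 now bears the former H4, which makes the other product a sulfenic acid on the cyclobutyl group.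

B3LYP-D3(BJ)/def2-SVP for energies, geometries and harmonic frequencies alike, an ideal gas at 298.15 K and 1 atm; in this class one molecule passes through the saddle point, and barriers count from the reactant at its lowest located minimum. From electronic to Gibbs free energy a barrier adds three changes: zero-point energy, thermal enthalpy, and entropy times minus the temperature. The electronic barrier of this step, 17.7 kcal/mol, becomes 14.9 kcal/mol in free energy: the correction amounts to -2.8 kcal/mol. A median correction of -3.2 kcal/mol comes from 96 counted steps of the class; the range -4.1 kcal/mol to -2.8 kcal/mol covers four of five; the step told here lies at the upper end of that range. Taking 3.2 kcal/mol off the electronic barrier of each of these steps gave the one in free energy to within 0.9 kcal/mol in at least four cases in five: the margin to keep. For this step the median correction gives 14.5 kcal/mol, the computed barrier 14.9 kcal/mol: a gap of 0.4 kcal/mol, inside the margin. The def2-SVP basis is too small for the bonds of oxidised sulfur. With the geometries unchanged, a better level, ωB97M-V/def2-TZVP, gives this step an electronic barrier of 28.0 kcal/mol.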